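`C[C@@H:5]1[S:7][CH:8]=[C:6]1c1cccnc1`

The bonds that have to change are S7-C5, S7-C8, C6-C5 and C8-C6, on the labelled atoms of the reaction `C[C@@H:5]1[S:7][CH:8]=[C:6]1c1cccnc1>>C/[CH:5]=[C:6](\c1cccnc1)[CH:8]=[S:7]`. The step drawn here, read from left to right, is a four-electron ring opening of a 2H-thiete. The reactant is a four-membered ring of one sulfur atom and three carbon atoms, with one double bond inside the ring. In this ring S7 is joined by single bonds to C5 and C8, C5 by a single bond to C6, and C8 by a double bond to C6. S7-C5 breaks, and no pair of atoms that is unbonded in the reactant becomes bonded in the product. C6-C5 rises to a double bond, C8-C6 drops to a single bond, and S7-C8 rises to a double bond. The product is an open chain with S7 as its terminal atom, in which a carbon-carbon double bond and a carbon-sulfur double bond stand on either side of the single bond C8-C6. C5 bears a methyl group and one hydrogen, and it is a stereocentre in the reactant. In the product the methyl group on C5 stands trans to C8 across the double bond C6-C5. C6 bears a pyridine ring, attached through a ring carbon that is separated from the ring nitrogen by one carbon, and this ring stands cis to the methyl group in the product. C8 bears one hydrogen. For both reaction energies the reactant side's energy is taken off the product side's: a difference between the reactant and the product, each at its lowest located minimum; in this class one molecule becomes another; the geometries, the harmonic frequencies and the energies all come from one level, B3LYP-D3(BJ)/def2-SVP in the gas phase; each species counts as an ideal gas at 1 atm, 298.15 K. This step has an electronic reaction energy of -4.5 kcal/mol; in free energy it stands at -5.6 kcal/mol: a correction of -1.1 kcal/mol. The entropy term alone comes to -1.0 kcal/mol: as many molecules leave as entered, and what changes is mostly vibration; beside the entropy term stands -0.1 kcal/mol of zero-point energy and thermal enthalpy. Whatever the class, over 14,077 computed steps in which one molecule becomes another, the largest with 26 non-hydrogen atoms, the middle one of the corrections is 0.0 kcal/mol; four in five stay between -1.7 kcal/mol and +2.8 kcal/mol; a step of an unknown class can go by its electronic reaction energy alone, give or take 2.8 kcal/mol. Set apart as this class, 52 counted steps show a median correction of -0.9 kcal/mol, with -1.5 kcal/mol to -0.2 kcal/mol for four in five; this step's own correction lies inside that range. The reaction energy in free energy of a further step of this class is estimated by its electronic reaction energy less 0.9 kcal/mol, the margin being 0.7 kcal/mol, that range's farthest reach from its median; the two margins come from how far the corrections scatter; the error of the level itself is in neither. Worked on this step, the rule by the count of molecules keeps -4.5 kcal/mol; computed: -5.6 kcal/mol; 1.1 kcal/mol apart, inside the count's margin of 2.8 kcal/mol. By the class's rule the estimate is -4.5 kcal/mol less 0.9 kcal/mol, or -5.4 kcal/mol: a gap of 0.2 kcal/mol to the computed -5.6 kcal/mol, inside that rule's margin of 0.7 kcal/mol; of the two the class's rule lands nearer.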